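How far along its path does the saddle point of this step lie, and where does that place it among the steps of its class?

At the reactant end of the path, before any bond has started to change, there are two separate molecules, a pyrone bearing an ester group and nitroethene. The step as drawn is `COC(=O)[c:5]1c(=O)o[cH:6][cH:1][cH:9]1.O=[N+]([O-])[CH:7]=[CH2:4]>>COC(=O)[C@:5]12C(=O)O[C@H:6]([CH:1]=[CH:9]1)[C@@H:7]([N+](=O)[O-])[CH2:4]2`. The step drawn here, read from left to right, is a Diels-Alder reaction of a 2-pyrone with an alkene.

The pyrone is a six-membered ring of five carbons and one oxygen, with a lactone carbonyl group in the ring. Its reacting four-carbon unit runs C5, C9, C1, C6, drawn with double bonds at C5-C9 and C1-C6. The end atom C5 carries the methyl ester group and stands next to the lactone carbonyl carbon. The other end atom, C6, carries one hydrogen and is bonded to the ring oxygen. The inner atoms C9 and C1 each carry one hydrogen. In the alkene, C7 carries the nitro group and one hydrogen, and C4 is the methylene end. The nitro group is drawn with a positive nitrogen and a negative oxygen.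

Two bonds form: C5-C4 and C6-C7. The methylene end thus joins the ester-bearing carbon, and the nitro-bearing carbon joins the carbon beside the ring oxygen. No bond is drawn as breaking outright. C5-C9 drops to a single bond, C1-C6 drops to a single bond, and C4-C7 drops to a single bond, while C9-C1 rises to a double bond.

In the product, C5 is bonded to four carbons: the ester carbon, the lactone carbonyl carbon, C9 and C4. C6 is bonded to one hydrogen, the ring oxygen, C1 and C7. The product is a bridged bicycle in which C5 and C6 are linked by three bridges of two atoms each: the carbonyl carbon with the ring oxygen, C9 with C1, and C4 with C7. The ester group remains on C5 and the nitro group on C7, and the product is drawn with a defined configuration at C5, C6 and C7.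

Counted from the complex of the two partners, the energies are electronic, at B3LYP-D3(BJ)/def2-SVP in the gas phase; how far a bond has come is measured by the share made of its change in Wiberg bond order from end to end of the path. The barrier comes to 21.1 kcal/mol, the reaction energy to -18.9 kcal/mol. At the saddle point C5-C4 measures 2.15 Å (bond order 0.41) and C6-C7 measures 2.22 Å (bond order 0.35). 40%: so far, on the mean, the two forming bonds have come at the saddle point; over 181 steps of the class, computed alike, the median is 40%, and the middle eight tenths run from 37% to 43%: this step lies inside that span. Halved at the median of their reaction energies, -14.4 kcal/mol, these steps show a median of 40% at the saddle points of the more downhill half and of 41% in the other half: within a point of each other: in this class the two halves do not part; this step is of the more downhill half. Three classes, computed alike and ordered by their median reaction energies, each with that median and, behind it, the median of how far the bonds have come at its saddle points: a 1,5-electrocyclisation of an N-vinyl nitrile imine, 108 steps: -39.9 kcal/mol, 26%; this step's class, 181 steps: -14.4 kcal/mol, 40%; a retro-Diels-Alder loss of an alkene from a bicyclooctadiene to an arene, 125 steps: -4.9 kcal/mol, 51%. Within 3 points of the median of this step's class: there lie eight of ten or more of its steps, and so much a next step of the class has to allow for. B3LYP-D3(BJ)/def2-SVP puts this step's reaction energy too high: on the same geometries ωB97M-V/def2-TZVP gives -26.2 kcal/mol. At ωB97M-V/def2-TZVP the median reaction energy for this step's class would be about -21 kcal/mol in place of -14.4 kcal/mol. At ωB97M-V/def2-TZVP the median reaction energy for the 1,5-electrocyclisation of an N-vinyl nitrile imine would be about -51 kcal/mol in place of -39.9 kcal/mol.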